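I start with what the forecaster could see. It had the reactant `[H]/N=[C:6](/C)[C:1](C)(CC)/[CH:7]=[N:9]/[H]` and the product `[H]/N=[C:6](/C)[NH:9]/[CH:7]=[C:1](\C)CC`. It had the four bonds that change. It knew which method and medium the answer would refer to. It had no energy, no length, no bond order from any calculation.

I read the drawing myself. C1 carries a methyl group, an ethyl group, C6 and C7. C6 is the carbon of one imine group and bears a methyl group. C7 is the carbon of the other imine group, and N9 is its nitrogen. In the product C6 sits on N9. The bond N9-C6 forms. The bond C6-C1 breaks. C1-C7 rises to a double bond. N9-C7 drops to a single bond. The reacting atoms C1, C7, N9 and C6 close a ring of four atoms at the transition state.

Now the forecaster's reasoning. The forecaster reasoned that C6 must bridge two atoms with one atom between them. It reasoned that such a tight four-centre arrangement would have poor overlap and would be costly. The forecaster thought that the imine group on C6 could lend the transition state some polar character. It thought that the alkyl groups on C1 might weaken the breaking bond somewhat. The four-centre geometry should still set the cost, so the forecaster expected a hard climb. The breaking bond was expected to be stretched beyond a normal single bond. The forming bond was expected to be still long. The forecaster judged that breaking and forming would be about equally advanced in a bridged arrangement, so it guessed a central transition state.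

I turn to the calculated saddle point. It is a true one, with a single imaginary frequency of 613i cm-1. I take the forming bond and ask how close the two atoms have come. The optimised structure has an N9-C6 distance of 1.64 Å at the transition state. The forecast of 2.10 Å for N9-C6 is 0.46 Å longer than the calculated value. For scale, the finished bond has an N9-C6 distance of 1.40 Å at the product end of the path.

Next the breaking bond. It starts from a C6-C1 distance of 1.54 Å at the reactant end of the path. At the saddle point I find a C6-C1 distance of 1.95 Å at the transition state. On this bond, the forecast of 2.20 Å for C6-C1 is 0.25 Å longer than the calculated value.

How far has each bond come in its order? One note on terms: the charges are IAO charges and the bond orders are of Wiberg's kind, in the IAO basis, at B3LYP-D3(BJ)/def2-SVP. By that count N9-C6 has made 60% of its change in bond order at the transition state, and C6-C1 has made 46% of its change in bond order. I also note that on average the two forming and breaking bonds stand at 53% of their change in bond order. As to where the saddle point lies, the blind forecast that the transition state would be central holds: the transition state is central.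

The energy remains. The convention comes here: what follows is electronic energy at ωB97M-V/def2-TZVP on geometries from B3LYP-D3(BJ)/def2-SVP in the gas phase wherever nothing else is named, with each barrier counted from the minimum at the reactant end of the path. From end to end the calculation gives a -3.3 kcal/mol reaction energy in electronic energy between the minima at the two ends of the path at ωB97M-V/def2-TZVP//B3LYP-D3(BJ)/def2-SVP in the gas phase. The climb comes out as a barrier of 62.6 kcal/mol in electronic energy above the minimum at the reactant end of the path at ωB97M-V/def2-TZVP//B3LYP-D3(BJ)/def2-SVP in the gas phase. Against that number, the blind forecast of 47.0 kcal/mol for the barrier in electronic energy above the minimum at the reactant end of the path at ωB97M-V/def2-TZVP//B3LYP-D3(BJ)/def2-SVP in the gas phase lies 15.6 kcal/mol under the calculated value.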